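How far apart do two kinds of calculation put the barrier for carrying a methyl group from one ring nitrogen to its neighbour, and what should I allow for on the next such step?

Begin with what sits on the reacting atoms of this step, as drawn in `Cc1c[n:7]([CH3:6])[n:1]n1>>Cc1c[n:7][n:1]([CH3:6])n1`: N7 carries the methyl group whose carbon is C6, and its neighbour N1 stands bare. By its class are meant the steps of two public data sets, computed anew, that share its pattern of bonds formed, broken and changed in order between the same elements.

Now read the ring itself. The reactant is a triazole, a five-membered ring of three adjacent nitrogens and two carbons, and it is neutral, with no formal charge on any atom. Going round from N7, the next ring atom on one side is N1, and then comes the third nitrogen, which carries no label and no group. On the other side of N7 stands a ring carbon bearing one hydrogen. That carbon is bonded to the second ring carbon, which bears a second methyl group and is bonded in turn to the unlabelled nitrogen. N7 therefore has a carbon and a nitrogen as ring neighbours, while N1 lies between two nitrogens, N7 and the unlabelled one. The ring carbon with the second methyl group lies two ring bonds from N7 and two from N1.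

Two bonds change in this step, and both belong to C6. C6-N7 breaks. C6-N1 forms. The three hydrogens on C6 stay on it throughout, and the second methyl group stays on its ring carbon. The product is an isomer of the reactant, and what is new in it is the bond C6-N1: the middle nitrogen of the ring now bears the methyl group, and N7 now stands bare.

Barriers from the minimum at the reactant end of the path, in electronic energy, in the gas phase, on geometries optimised at B3LYP-D3(BJ)/def2-SVP. 64.8 kcal/mol at M06-2X/def2-TZVP, 64.0 kcal/mol at ωB97M-V/def2-TZVP: this step's barrier moves by -0.8 kcal/mol between the two. Over 59 steps of the class, computed alike, that change has a median of -0.1 kcal/mol; its middle eight tenths run from -1.8 kcal/mol to +0.6 kcal/mol: this step lies inside that span. The class's median move, -0.1 kcal/mol, is small: what counts on a next step of this class computed alike is the allowance: the barrier at M06-2X/def2-TZVP with the median added came within 1.7 kcal/mol of the barrier at ωB97M-V/def2-TZVP in eight of ten or more of these steps. For this step too the sum came within the allowance: 64.7 kcal/mol, 0.7 kcal/mol from its barrier at ωB97M-V/def2-TZVP; taken as it is, the barrier at M06-2X/def2-TZVP misses that at ωB97M-V/def2-TZVP by 0.8 kcal/mol; this step is one of the 59 steps counted.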